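The task is to follow the step `FC(F)(F)c1cnc[c:6]([N:5]=[N+:8]=[N-:4])[n:2]1>>FC(F)(F)c1cnc[c:6]2[n:5][n:8][n:4][n:2]12` along its path, from the reactant end to the product end, and to say which bond forms and how high the barrier is.

The reactant `[N-:4]=[N+:8]=[N:5][c:6]1cncc(C(F)(F)F)[n:2]1` is a six-membered ring with two ring nitrogens, and it carries two substituents. The azide group, a chain of three nitrogens, stands on C6. N5 is bonded to C6, N8 is the central atom with the formal positive charge, and N4 is the terminal atom with the formal negative charge. Next to C6 in the ring sits N2. The other neighbour of N2 is the ring carbon that bears the trifluoromethyl group. The second ring nitrogen and the two ring carbons bearing hydrogen carry no label.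

In the product `FC(F)(F)c1cnc[c:6]2[n:5][n:8][n:4][n:2]12` the six-membered ring is fused to a five-membered ring, and the drawing shows no formal charge. The atoms of the new ring are C6, N5, N8, N4 and N2. The bond drawn as forming is N2-N4, which ties the end of the chain back to the ring, and no bond is drawn as breaking.

As drawn, from left to right, this step is an azide-tetrazole ring closure.

Three things are open from the drawing: where the transition state lies, how high it stands, and how far the new bond has come there.

Charges are IAO charges and bond orders are Wiberg bond orders in the IAO basis. Unless something else is named, barriers are counted from the minimum at the reactant end of the path and given in electronic energy, in the gas phase, at B3LYP-D3(BJ)/def2-SVP.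

Take the gap between N2 and N4: 2% into the stretch of the path in which the bonds change, the electronic energy at B3LYP-D3(BJ)/def2-SVP in the gas phase stands at 15.7 kcal/mol above the minimum at the reactant end of the path; N2-N4 is 2.41 Å long (bond order 0.10).

The path runs in one stage.

Where does the transition state lie? The transition state is reached at 53% of the stretch of the path in which the bonds change.

How high does it stand? The calculation gives a barrier of 23.5 kcal/mol above the minimum at the reactant end of the path, in electronic energy at B3LYP-D3(BJ)/def2-SVP in the gas phase. Beside it stands a barrier of 22.5 kcal/mol above the minimum at the reactant end of the path, in electronic energy at ωB97M-V/def2-TZVP//B3LYP-D3(BJ)/def2-SVP in the gas phase.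

How far has the forming bond come at that point? Early or late is judged here by the bond order: the forming bond has come 41% of its way at the transition state (early under 40%, late over 60%), which makes it central; the place on the way, in per cent of the stretch, is a second measure.

Where on the stretch does N2-N4 reach the middle of its change? N2-N4 is half changed at 61% of the stretch of the path in which the bonds change.

The bond to look at next is again the new one between the ring nitrogen and the chain end, N2-N4: 76% into the stretch of the path in which the bonds change, the electronic energy at B3LYP-D3(BJ)/def2-SVP in the gas phase stands at 20.2 kcal/mol above the minimum at the reactant end of the path; N2-N4 is 1.66 Å long (bond order 0.83).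

From the point at 76% of that stretch the energy has 13.2 kcal/mol yet to fall to the minimum at the product end of the path. The calculation finds a reaction energy of 7.0 kcal/mol between the minima at the two ends of the path, in electronic energy at B3LYP-D3(BJ)/def2-SVP in the gas phase.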